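Look at the two structures the way the forecaster did, with nothing else in hand. The forecaster thought at once of a hydrogen walking round a cyclopentadiene ring. You can check the drawing yourself. The reactant is `CC(C)O[C@H:4]1[CH:1]=[CH:2][CH:8]=[CH:5]1`, a five-membered carbocycle. C4 is its only saturated ring carbon, and it carries both the isopropoxy group and H4. The product is `CC(C)O[C:4]1=[CH:1][CH:2]=[CH:8][CH2:5]1`. There the hydrogen sits on the neighbouring ring carbon, and the oxygen now stands on a doubly bonded carbon. What has to happen? H4-C4 breaks and H4-C5 forms, and the two double bonds are redrawn round the ring.

How did the reasoning go on from there? The forecaster reasoned that C4 and C5 are directly joined, so the hydrogen would only have to swing across a short gap. It pictured a hydrogen bridging the two carbons while the ring carbons share a delocalised system. The forecaster argued that the ring keeps the two ends close, so the climb should stay under that of an open-chain hydrogen shift. In the forecaster's view the oxygen lone pair could also feed into the delocalised ring and should take something off the barrier.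

And the look of the saddle point? The forecaster judged that the product should be the more stable side, since the oxygen would there be conjugated with the diene. From a step that releases energy it inferred that the transition state should lie on the reactant side, that is, early. It expected the breaking bond to be the shorter of the two bonds to the hydrogen at that point.

Now to the calculation, and you begin with geometry. Where does the hydrogen start? The optimised path opens with an H4-C4 distance of 1.12 Å at the reactant end of the path. At the top of the path you find an H4-C4 distance of 1.30 Å at the transition state. For this breaking bond, the forecast of 1.37 Å for H4-C4 is 0.07 Å longer than the calculated value and counts as a hit. What about the other side of the bridge? The saddle point has an H4-C5 distance of 1.37 Å. The forecast of 1.46 Å for H4-C5 is 0.09 Å longer than the calculated value and counts as a hit. Once the hydrogen has arrived, the path closes with an H4-C5 distance of 1.11 Å at the product end of the path. The stationary point itself carries a single imaginary frequency of 1221i cm-1, and the path has a single stage.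

Lengths are one way to see how far a bond has come; bond orders are another. A word on definitions is due here: bond orders are Wiberg bond orders in the IAO basis and charges are IAO charges, at B3LYP-D3(BJ)/def2-SVP. On that scale the computed structure shows an H4-C4 bond order of 0.47 at the transition state and an H4-C5 bond order of 0.39. How far is that along the way for each bond? H4-C4 has made 47% of its change in bond order, and H4-C5 has made 42% of its change in bond order. You can also take the two as a pair: on average the two forming and breaking bonds stand at 45% of their change in bond order. The ring bonds take part as well, with a C4-C1 bond order of 1.26 and a C8-C5 bond order of 1.40. The measure of how evenly all the changes run is a synchronicity of 0.94 at the transition state. On the place of the saddle point along the path, the blind forecast that the transition state would be early does not hold: the saddle point is central.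

Only now do you need energies, and you need a convention for them: the level is M06-2X/def2-TZVP//B3LYP-D3(BJ)/def2-SVP in the gas phase and the energies are given in electronic energy, unless something else is named; a barrier is counted from the reactant at its lowest located minimum. What does the step give back overall? The two minima are separated by a -11.5 kcal/mol reaction energy in electronic energy between the separate, relaxed molecules of the two sides at M06-2X/def2-TZVP//B3LYP-D3(BJ)/def2-SVP in the gas phase. Does a surrounding medium touch the climb? In the continuum treatment, going from the gas phase to the SMD (solvation model based on density) continuum model of acetonitrile at B3LYP-D3(BJ)/def2-SVP, in electronic energy, moves the barrier, counted from the reactant at its lowest located minimum, by 0.8 kcal/mol, which counts as about the same. How high, then, is the climb itself? The saddle point stands as a 20.6 kcal/mol barrier in electronic energy above the reactant at its lowest located minimum at M06-2X/def2-TZVP//B3LYP-D3(BJ)/def2-SVP in the gas phase. Set against that number, the blind forecast of 23.0 kcal/mol for the barrier in electronic energy above the reactant at its lowest located minimum at M06-2X/def2-TZVP//B3LYP-D3(BJ)/def2-SVP in the gas phase lies 2.4 kcal/mol over the calculated value.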